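What does exchanging the 1,3-dioxolan-2-yl group of `[O:7]=[C:10]1[CH:6]=[C:3](c2ccccc2C2OCCO2)[O:1][C:5]1=[O:8]` for the acetoxy group of `CC(=O)Oc1ccccc1C1=CC(=O)C(=O)O1` do to the barrier for loss of carbon monoxide?

Both reactants hold a five-membered ring of O1, C3, C6, C10 and C5. C5 and C10 each carry a carbonyl oxygen, O8 and O7, and C3 carries a benzene ring. The one change sits on that benzene ring, on the carbon beside the ring carbon bound to C3. It therefore stands on no atom that gains or loses a bond, but next to the substituted position of the reacting ring. In the 1,3-dioxolan-2-yl member a saturated carbon bearing two oxygens joins the group to the benzene ring, and in the acetoxy member an oxygen does.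

Written with labels, the step of the first member is `c1ccc([C:3]2=[CH:6][C:10](=[O:7])[C:5](=[O:8])[O:1]2)c(C2OCCO2)c1>>c1ccc([C:3]([CH:6]=[C:10]=[O:7])=[O:1])c(C2OCCO2)c1.[C-:5]#[O+:8]`. The acetoxy member has the same list of bond changes. Two bonds break, O1-C5 and C5-C10, and C5 leaves with O8 as carbon monoxide. O1-C3 rises to a double bond, C6-C3 drops to a single bond, C10-C6 rises to a double bond, and C5-O8 rises to a triple bond. C3 ends as a ketone carbon, and C6, C10 and O7 end as a ketene.

The forecaster reasoned that C3 would take on partial positive charge as the ring opened. It thought the aryl ring would be the main reservoir for stabilising that charge. It reasoned that the acetoxy oxygen would feed lone-pair density through the ring toward C3. It expected the 1,3-dioxolan-2-yl group to offer no conjugated lone pair and to pull density inductively through its two oxygens. It judged that this group would twist the aryl ring and reduce the help of the ring. The forecaster concluded that the acetoxy member would have the lower barrier, and it guessed the size of the gap as well.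

Energies are given in electronic energy at ωB97M-V/def2-TZVP//B3LYP-D3(BJ)/def2-SVP in the gas phase, unless something else is named, and a barrier is counted from the reactant at its lowest located minimum. On the order of the two members, the blind forecast that the acetoxy member would have the lower barrier holds: the barrier in electronic energy above the reactant at its lowest located minimum at ωB97M-V/def2-TZVP//B3LYP-D3(BJ)/def2-SVP in the gas phase for the acetoxy member, 27.2 kcal/mol, is lower than that for the 1,3-dioxolan-2-yl member, 29.1 kcal/mol. The blind forecast of 1.5 kcal/mol for the gap by which the acetoxy member would lie below the other, both barriers taken in electronic energy above the reactant at its lowest located minimum at ωB97M-V/def2-TZVP//B3LYP-D3(BJ)/def2-SVP in the gas phase, came out 0.4 kcal/mol too small, which counts as a hit. Stated from one member to the other, the barrier in electronic energy above the reactant at its lowest located minimum at ωB97M-V/def2-TZVP//B3LYP-D3(BJ)/def2-SVP in the gas phase of the acetoxy member lies 1.9 kcal/mol below that of the 1,3-dioxolan-2-yl member.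

The next place to look is the saddle point of each member, with the two breaking bonds, O1-C5 and C5-C10, taken one at a time. Charges are IAO charges and bond orders are Wiberg bond orders in the IAO basis, at B3LYP-D3(BJ)/def2-SVP. Along the path, the transition state is late in both members. Within the first member, O1-C5 is further along than C5-C10 at the transition state of the 1,3-dioxolan-2-yl member. Setting the pair side by side at the reacting atoms, the two members are about the same in the share of its change in bond order that O1-C5 has made, the share of its change in bond order that C5-C10 has made, the charge on O1, the charge on C5 and the charge on C10, all at the transition state.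

The step ends at carbon monoxide and the ketene, `O=C=CC(=O)c1ccccc1C1OCCO1` in the first member and `CC(=O)Oc1ccccc1C(=O)C=C=O` in the second. For the energy of that whole step, the reaction energy in electronic energy between the separate, relaxed molecules of the two sides at ωB97M-V/def2-TZVP//B3LYP-D3(BJ)/def2-SVP in the gas phase for the 1,3-dioxolan-2-yl member, 14.4 kcal/mol, and that for the acetoxy member, 13.5 kcal/mol, are about the same. Finally, the barrier in electronic energy above the reactant at its lowest located minimum at B3LYP-D3(BJ)/def2-SVP in the gas phase for the 1,3-dioxolan-2-yl member, 29.9 kcal/mol, is higher than that for the acetoxy member, 28.6 kcal/mol.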